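Start with what the forecaster had: the drawn structures, the bonds that change, the level, the medium and the question asked. It saw no number of the calculation, so everything in its forecast came from reading the molecules.

The step as drawn: `O=c1o[cH:4][cH:5][cH:8][cH:6]1.C[C:1](Br)=[CH2:9]>>C[C@@:1]1(Br)[C@H:6]2C(=O)O[C@H:4]([CH:5]=[CH:8]2)[CH2:9]1`.

As drawn, from left to right, this step is a Diels-Alder reaction of a 2-pyrone with an alkene.

Partner A is `O=c1[cH:6][cH:8][cH:5][cH:4]o1`, which bears C4, C5, C6 and C8, and partner B is `[CH2:9]=[C:1](C)Br`, which bears C1 and C9.

Reading the labels: C4 is the ring carbon bonded to the ring oxygen, and C6 is the ring carbon bonded to the carbonyl carbon. C5 and C8 are bonded to each other and link C4 to C6 around the ring. C9 is the methylene end of the alkene, while C1 bears the bromine and the methyl group. Two bonds form, C6-C1 and C4-C9. C1-C9 drops to a single bond, and C8-C5 rises to a double bond in the product. The ring oxygen and the carbonyl carbon end up as a bridge between C4 and C6.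

The forecaster mistakenly reasoned that the ring oxygen would make C4 the electron-rich end of the four-carbon unit and that the carbonyl would make C6 the electron-poor end; in fact these groups make C6 the electron-rich end and C4 the electron-poor one. It reasoned that C9 would be the open end of the alkene and that the bromine and methyl group would shield C1. From that pairing one would expect C4-C9 to stand short at the transition state and C6-C1 to stay long.

For the barrier the forecaster argued that the ring would give up its delocalisation on reacting. It reasoned that the alkene would be neither a strong donor nor a strong acceptor. The forecaster concluded that no strong polar acceleration would ease the climb. It argued that the fully substituted end of the alkene would add to the cost. The forecaster pictured one new bond as clearly engaged and the other as weakly engaged, and it concluded that the transition state would be central.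

Now the calculation. The saddle point has a single imaginary frequency of 565i cm-1. The path has a single stage.

Bond lengths at that saddle point come next, starting with the bond at the methylene end: the optimised structure has C4-C9 measuring 2.05 Å at the transition state. The forecast of 2.12 Å for C4-C9 came out 0.07 Å too long, which counts as a hit.

The new bond at the substituted end comes in with C6-C1 measuring 2.40 Å. The forecast of 2.52 Å for C6-C1 came out 0.12 Å too long, which counts as a hit.

For reference, the closed molecule has C6-C1 measuring 1.56 Å at the product end of the path and C4-C9 measuring 1.54 Å.

How far has the bonding come? Bond orders are Wiberg bond orders in the IAO basis and charges are IAO charges, at B3LYP-D3(BJ)/def2-SVP. The two forming bonds show a bond order of 0.30 for C6-C1 at the transition state and a bond order of 0.47 for C4-C9. Within partner A the ring carbons carry a bond order of 1.49 for C8-C5, a bond order of 1.38 for C6-C8 and a bond order of 1.30 for C5-C4. The former double bond of partner B stands at a bond order of 1.44 for C1-C9.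

C6-C1 has covered 32% of the way to its product bond order, and C4-C9 has covered 48% of the way to its product bond order. On average the two forming bonds stand at 40% of their change in bond order. The pair of forming bonds has a synchronicity of 0.79 at the transition state. The blind forecast that the transition state would be central does not hold: the transition state is early. At the transition state, C4-C9 is further along than C6-C1.

Energies next, with one convention for them: the level is ωB97M-V/def2-TZVP//B3LYP-D3(BJ)/def2-SVP in the gas phase, the energies are given in electronic energy and a barrier is counted from the separated molecules, unless something else is named.

First the frontier orbitals. Partner A has the HOMO of partner A at -6.7 eV at B3LYP-D3(BJ)/def2-SVP and the LUMO of partner A at -1.9 eV at B3LYP-D3(BJ)/def2-SVP. Partner B has the HOMO of partner B at -6.9 eV at B3LYP-D3(BJ)/def2-SVP and the LUMO of partner B at -0.1 eV at B3LYP-D3(BJ)/def2-SVP. The gap from the HOMO of partner A to the LUMO of partner B at B3LYP-D3(BJ)/def2-SVP, 6.6 eV, is larger than the gap from the HOMO of partner B to the LUMO of partner A at B3LYP-D3(BJ)/def2-SVP, 5.0 eV.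

Then the cost of reshaping the two molecules. The electronic distortion energy of partner B at B3LYP-D3(BJ)/def2-SVP in the gas phase, 15.2 kcal/mol, is smaller than that of partner A, 22.9 kcal/mol. Against that cost stands an electronic interaction energy of -19.8 kcal/mol between the two distorted partners at the transition state at B3LYP-D3(BJ)/def2-SVP in the gas phase.

For the step as a whole, the calculation has a reaction energy of -30.3 kcal/mol at ωB97M-V/def2-TZVP//B3LYP-D3(BJ)/def2-SVP in the gas phase, in electronic energy, between the separate, relaxed molecules of the two sides.

Finally the climb itself. One figure for it is a barrier of 18.4 kcal/mol at B3LYP-D3(BJ)/def2-SVP in the gas phase, in electronic energy, above the separated molecules. The second figure is a barrier of 22.9 kcal/mol at ωB97M-V/def2-TZVP//B3LYP-D3(BJ)/def2-SVP in the gas phase, in electronic energy, above the separated molecules. The blind forecast of 27.0 kcal/mol for the barrier in electronic energy above the separated molecules at ωB97M-V/def2-TZVP//B3LYP-D3(BJ)/def2-SVP in the gas phase came out 4.1 kcal/mol too high.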